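`[Pd+:2]<-1(<-[P:1](C)(C)C)(<-[CH:6](=[CH2:3]1)C#N)([c:5]1ccc(NC(c2cnc3c(nccc3)c2)=O)nc1C)<-[P:4](C)(C)C`

The organic partner is a pyridine ring bound to Pd2 through C5, with a methyl group on the ring carbon between C5 and the ring nitrogen, and an amide nitrogen on the other carbon bonded to that ring nitrogen; the amide carbonyl carries a naphthyridine. Acrylonitrile also sits on Pd2, held side-on through C6 and C3, with the nitrile on C6. The step reads: `[Pd+:2]<-1(<-[P:1](C)(C)C)(<-[CH:6](=[CH2:3]1)C#N)([c:5]1ccc(NC(c2cnc3c(nccc3)c2)=O)nc1C)<-[P:4](C)(C)C>>[Pd+:2]1(<-[P:1](C)(C)C)(<-[c:5]2(c(C)nc(NC(c3cc4c(cccn4)nc3)=O)cc2)[CH2:3][C@@H:6]1C#N)<-[P:4](C)(C)C`. As drawn, the step is an insertion of an alkene into a bond between cationic palladium and an aryl carbon. At the start Pd2 carries two trimethylphosphine ligands. The neural network potential OrbMol v2 provided the coordinates and energies. Which bonds change? In the drawing C5-C3 forms while Pd2-C3 breaks and Pd2-C5 loosens; C6-C3 drops from a double to a single bond, and Pd2-C6 goes from a dative to a single bond. At the start C5 stands across Pd2 from P1, at the end C6 from P4; forms with the ligands rearranged were not computed. The alkene starts near the plane of the other ligands, so no turn from an upright form is in the barrier. At the end C5 still fills a site on Pd2, and the drawing gives this looser hold as an arrow.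

The forecaster saw the structures, the type of step, the method and a remark on the start, and no number. The forecaster pictured a cationic square-plane with two small, strongly donating phosphines, and it took the little turning needed to reach the insertion geometry as a saving that pointed to a moderate barrier. The nitrile made the alkene a good acceptor, and the forecaster had the aryl migrate to the unsubstituted end, C3, leaving the metal on C6, an electron-poor carbon that it judged to form a strong metal bond. Against this it weighed a centre kept crowded and electron-rich by the phosphines, and the methyl beside C5, which hindered the aryl as it tilted, though it might also push the aryl toward the alkene; the remote amide and bicyclic group counted for little. It judged the exchange of a pi bond and a metal-aryl bond for a sigma bond and a metal-alkyl bond clearly downhill, with the gain limited by the weak contact of the ipso carbon at the fourth site. The saddle point it pictured as a fairly typical four-centred insertion, slightly early, with the metal keeping its hold on the migrating carbon and its bond to C5 only modestly stretched.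

The calculation gives the geometry first. C5-C3 is 2.62 Å in the first minimum, 2.09 Å at the transition state and 1.52 Å in the second minimum; on C5-C3 at the saddle the forecaster gave 2.05 Å, which is 0.04 Å too short. In the first minimum Pd2-C5 is 2.06 Å, at the transition state 2.13 Å; the forecast of 2.13 Å for Pd2-C5 in the transition structure met the computed value. Pd2-C3 passes from 2.43 Å in the first minimum to 2.38 Å in the transition state and to 2.72 Å in the second minimum. At the transition state Pd2-C6 is 2.16 Å, in the second minimum 2.07 Å. At the saddle point C6-C3 reads 1.41 Å; it is 1.36 Å in the first minimum and 1.53 Å in the second minimum. Pd2-P1 is 2.42 Å in the first minimum, 2.34 Å at the saddle point and 2.27 Å in the second minimum. In the first minimum Pd2-P4 is 2.29 Å, at the transition state 2.33 Å, in the second minimum 2.41 Å.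

OrbMol v2 approximates ωB97M-V/def2-TZVPD, and a small network taught at that level on like steps corrected the electronic energies. The complex is a singly charged cation, computed without a counterion. Gas-phase electronic energy is meant, counted from the first minimum. The step requires a climb of 3.0 kcal/mol to the saddle point. The barrier is that of one initial conformer. The forecast of 17.0 kcal/mol for the barrier was 14.0 kcal/mol too high. The second minimum sits 28.0 kcal/mol below the first; for end minus start the guess stood at -14.0 kcal/mol, 14.0 kcal/mol too high. In one direction, forward or back, the barrier is near the error of the method.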